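`C[C:8]#[N:5].N#[C:9][NH:6]O`

Seeing an acetonitrile-type nitrile next to a cyano-substituted hydroxylamine, the forecaster thought of a four-centre exchange in a single step. The forecaster pictured N6 adding to C8 while N5 would engage C9 and the cyano group would move over from N6 to N5.

What the drawings themselves say, for my own reference. The reactants are `C[C:8]#[N:5]` and `N#[C:9][NH:6]O`, and the one product is `C/[C:8](=[N:5]/[C:9]#N)[NH:6]O`. N6-C8 forms, N5-C9 forms, and N6-C9 breaks. C8-N5 is drawn triple in the reactant and double in the product. C8 carries the methyl group; N6 carries a hydrogen and the hydroxyl group; C9 is the carbon of the cyano group. The four reacting atoms N6, C8, N5 and C9 make up a ring of four atoms at the transition state.

Now the forecaster's reasoning toward its numbers. The forecaster judged that the substituents would give only limited help. It reasoned that the hydroxyl oxygen should make N6 a poorer nucleophile but should also ease the loss of the bond from N6 to the cyano carbon. It thought that the cyano carbon could accept N5 without any base, and it thought that the methyl group would make the nitrile carbon slightly harder to attack. The forecaster argued that a four-membered cyclic arrangement should suffer from tight angles and poor orbital overlap, so that the barrier should be high for a reaction it expected to release some energy. On the lengths, the forecaster expected both new bonds to be partly made at the saddle point. It reasoned that N5 would reach the linear cyano carbon at a fairly advanced stage, and that the addition of N6 to the nitrile carbon would be the more sluggish one and should therefore show the longer distance. The forecaster assumed that making and breaking would be about equally advanced, and it guessed a central transition state.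

Next, the geometry of the saddle point. The calculation gives N6-C8 at 1.72 Å and N5-C9 at 1.83 Å and N6-C9 at 1.51 Å at the transition state. The forecaster's guess that N6-C8 would lag and show the longer distance does not hold: that bond is shorter than N5-C9. A note on definitions for the next numbers: charges are IAO charges and bond orders are Wiberg bond orders in the IAO basis, at B3LYP-D3(BJ)/def2-SVP on the data set's geometries. The calculation gives a bond order of 0.60 for N6-C8 at the transition state and a bond order of 0.47 for N5-C9. The breaking bond shows a bond order of 0.85 for N6-C9, and the nitrile bond shows a bond order of 2.16 for C8-N5. On each bond's share of its change: N6-C8 has made 46% of its change in bond order, N5-C9 has made 37% of its change in bond order, and N6-C9 has made 29% of its change in bond order. As an average: the three forming and breaking bonds have made 37% of their change in bond order on average.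

Then the energies, with the convention stated once: unless something else is named, an energy here is an electronic energy at B3LYP-D3/TZVP in the gas phase, and a barrier is counted from the separate reactants, each as the data set optimised it on its own. The RGD1 data set gives the energies, at B3LYP-D3/TZVP; ours, on the set's geometries, are the bond orders and charges, at B3LYP-D3(BJ)/def2-SVP; the set assigned the saddle point to this reaction with a trained classifier, and it reports no path followed from it at a DFT level. For the forward direction the calculation gives a 58.7 kcal/mol barrier in electronic energy at B3LYP-D3/TZVP in the gas phase (above the separate reactants, each as the data set optimised it on its own). Between the two sides it gives a reaction energy of -17.4 kcal/mol in electronic energy at B3LYP-D3/TZVP in the gas phase (between the molecules of the two sides, each as the data set optimised it on its own). For the way back it gives a reverse barrier of 76.1 kcal/mol in electronic energy at B3LYP-D3/TZVP in the gas phase (above the product as the data set optimised it on its own).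

Item by item, then. On the barrier: the blind forecast of 42.0 kcal/mol for the barrier in electronic energy at B3LYP-D3/TZVP in the gas phase (above the separate reactants, each as the data set optimised it on its own) lies 16.7 kcal/mol under the calculated value. On the bond from the hydroxylamine nitrogen to the nitrile carbon: the blind forecast of 1.95 Å for N6-C8 at the transition state is 0.23 Å longer than the calculated value. On the bond from the nitrile nitrogen to the cyano carbon: the forecast of 1.85 Å for N5-C9 is 0.02 Å longer than the calculated value and counts as a hit. On the position of the saddle point: the blind forecast that the transition state would be central does not hold: the transition state is early.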